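`[H]/[O+]=[C-:9]\[O:3][CH2:2][CH2:6]C`

The forecaster thought first of the positive charge drawn on the oxygen next to C9, and it reasoned, mistakenly, that this charge would make C9 an electrophilic centre ready to accept a hydrogen from within the same molecule; C9 is in fact drawn negative and is the nucleophilic carbon of a neutral dioxycarbene. The reactant is `[H]/[O+]=[C-]\OCCC`, and the step as a whole is `[H]/[O+]=[C-:9]\[O:3][CH2:2][CH2:6]C>>O[CH:9]=[O:3].C[CH:6]=[CH2:2]`. What must happen can be read from the drawing. H6 leaves C6, the carbon that carries the methyl group, and the new bond C9-H6 forms. C2-O3 breaks, which sets the three-carbon chain free as `[CH2:2]=[CH:6]C`, while C9 and O3 go into `[O:3]=[CH:9]O`. The reacting atoms H6, C6, C2, O3 and C9 close a ring of five atoms at the transition state.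

The forecaster reasoned that H6 would travel as a hydride-like hydrogen toward the carbene carbon, which it had mistaken for a cationic one. It thought that transfers of this kind should be easy in themselves, and that the methyl group on C6 would help by steadying the positive charge left there. Against this the forecaster argued that the five-membered arrangement should constrain the angle of the hydrogen transfer, so that the barrier would be moderate and not trivial. For the geometry, the forecaster pictured H6 roughly midway between C6 and C9, which should leave the forming bond stretched beyond its final length. C2-O3 was expected to be clearly elongated yet still partly intact, since the forecaster assumed that the charge moving onto the alkene carbons would trail the hydrogen motion. With both changes judged to be about midway, the forecaster concluded that the transition state would be central.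

The optimised saddle point carries a single imaginary frequency of 579i cm-1, and along the path the bonds change in one stage. The hydrogen transfer is the natural place to start reading its geometry. In the reactant minimum the bond to be given up is C6-H6 at 1.10 Å at the reactant end of the path, and at the saddle point the calculation has C6-H6 at 1.24 Å at the transition state. The bond on the receiving side is found as C9-H6 at 1.63 Å; the forecast of 1.35 Å for C9-H6 came out 0.28 Å too short. For reference, the finished bond in formic acid is C9-H6 at 1.11 Å at the product end of the path. Within the imaginary mode, C9-H6 makes up 55% of the stretching of the three forming and breaking bonds in the imaginary mode, whereas C2-O3 makes up 12% of the stretching of the three forming and breaking bonds in the imaginary mode.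

The carbon-oxygen cleavage is the other part of the geometry. The alkyl-oxygen bond starts as C2-O3 at 1.44 Å at the reactant end of the path and stands as C2-O3 at 1.96 Å at the transition state. On this distance, the forecast of 2.05 Å for C2-O3 came out 0.09 Å too long, which counts as a hit.

How far the bonds have come is a question for bond orders; the bond orders are of Wiberg's kind, in the IAO basis and the charges are IAO charges, at B3LYP-D3(BJ)/def2-SVP. By that measure C9-H6 has made 33% of its change in bond order at the transition state, C6-H6 has made 37% of its change in bond order and C2-O3 has made 51% of its change in bond order. Over the set, the three forming and breaking bonds have made 40% of their change in bond order on average. Two of the bonds that only change their order appear as C9-O3 with a bond order of 1.63 and C6-C2 with a bond order of 1.28; the other, between C9 and the hydroxyl oxygen, goes from double to single in the drawing. As to the position of the saddle point along the path, the blind forecast that the transition state would be central holds: this is a central transition state.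

The energies remain. For these, the level is M06-2X/def2-TZVP//B3LYP-D3(BJ)/def2-SVP in the gas phase and the energies are given in electronic energy, unless something else is named; a barrier is counted from the minimum at the reactant end of the path. The fragmentation into formic acid and propene comes with a -26.3 kcal/mol reaction energy in electronic energy between the minima at the two ends of the path at M06-2X/def2-TZVP//B3LYP-D3(BJ)/def2-SVP in the gas phase. The height of the saddle point depends on the functional applied to the fixed geometries: the geometry level itself yields a 29.0 kcal/mol barrier in electronic energy above the minimum at the reactant end of the path at B3LYP-D3(BJ)/def2-SVP in the gas phase. A single-point evaluation returns a 35.4 kcal/mol barrier in electronic energy above the minimum at the reactant end of the path at ωB97M-V/def2-TZVP//B3LYP-D3(BJ)/def2-SVP in the gas phase. The reference value of this discussion is a 36.6 kcal/mol barrier in electronic energy above the minimum at the reactant end of the path at M06-2X/def2-TZVP//B3LYP-D3(BJ)/def2-SVP in the gas phase; the blind forecast of 27.0 kcal/mol for the barrier in electronic energy above the minimum at the reactant end of the path at M06-2X/def2-TZVP//B3LYP-D3(BJ)/def2-SVP in the gas phase came out 9.6 kcal/mol too low.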